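Read the structures with me before anything moves: `C[SiH2:3][CH2:4]/[CH:5]=[CH:9]/C1CCC1>>C[SiH2:3][C@@H:9](C1CCC1)[CH:5]=[CH2:4]`. Start at silicon. Si3 carries a methyl group and two hydrogens, and its fourth bond goes to the methylene carbon C4. Next to C4 stands C5, joined by a double bond to C9, and C9 bears the cyclobutyl group and one hydrogen. What do you see on the right? Si3 is now bonded to C9, the carbon that holds the ring, and C4 is a methylene end. The new bond Si3-C9 forms and Si3-C4 breaks. In the same step C4-C5 rises to a double bond and C5-C9 drops to a single bond. The step drawn here, read from left to right, is a 1,3-silyl shift of an allylsilane.

Two questions are open for you now. How high is the barrier of this step? And how many numbers can one saddle point carry?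

Let us fix our terms first: unless the sentence names something else, read every energy as electronic energy at ωB97M-V/def2-TZVP on geometries from B3LYP-D3(BJ)/def2-SVP in the gas phase and every barrier as measured from the reactant at its lowest located minimum. On those terms, the calculation gives a 50.2 kcal/mol barrier in electronic energy above the reactant at its lowest located minimum at ωB97M-V/def2-TZVP//B3LYP-D3(BJ)/def2-SVP in the gas phase.

Now walk through the kinds of energy, one at a time. Zero-point energy is the vibrational energy that a molecule keeps even in its lowest vibrational state. With that term in the count, the step carries a 49.0 kcal/mol barrier in electronic energy with zero-point energy above the reactant at its lowest located minimum at ωB97M-V/def2-TZVP//B3LYP-D3(BJ)/def2-SVP in the gas phase. Seen at the geometry stage, the barrier, counted from the reactant at its lowest located minimum, falls by 1.2 kcal/mol when electronic energy with zero-point energy takes the place of electronic energy at B3LYP-D3(BJ)/def2-SVP in the gas phase.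

What about enthalpy? Here you read a 48.6 kcal/mol barrier in enthalpy above the reactant at its lowest located minimum at ωB97M-V/def2-TZVP//B3LYP-D3(BJ)/def2-SVP in the gas phase. Again at the geometry stage, the barrier, counted from the reactant at its lowest located minimum, falls by 1.6 kcal/mol when enthalpy takes the place of electronic energy at B3LYP-D3(BJ)/def2-SVP in the gas phase.

And free energy? The saddle point comes with a 50.1 kcal/mol barrier in free energy (harmonic, 1 atm) above the reactant at its lowest located minimum at ωB97M-V/def2-TZVP//B3LYP-D3(BJ)/def2-SVP in the gas phase. For the same comparison, the barrier, counted from the reactant at its lowest located minimum, moves by 0.1 kcal/mol when free energy (harmonic, 1 atm) takes the place of electronic energy at B3LYP-D3(BJ)/def2-SVP in the gas phase: the two values count as about the same.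

Next, take the treatment of the low modes. You now have a 49.7 kcal/mol barrier in free energy (low modes after Grimme, 1 atm) above the reactant at its lowest located minimum at ωB97M-V/def2-TZVP//B3LYP-D3(BJ)/def2-SVP in the gas phase.

What remains is the standard state. The harmonic treatment then gives you a 50.1 kcal/mol barrier in free energy (harmonic, 1 M) above the reactant at its lowest located minimum at ωB97M-V/def2-TZVP//B3LYP-D3(BJ)/def2-SVP in the gas phase. Its counterpart with the low modes is a 49.7 kcal/mol barrier in free energy (low modes after Grimme, 1 M) above the reactant at its lowest located minimum at ωB97M-V/def2-TZVP//B3LYP-D3(BJ)/def2-SVP in the gas phase.

From where do you start the count? Up to now, the zero has been the reactant at its lowest located minimum. The minimum at the reactant end of the path is a starting point of its own, and counted from there the step has a 50.2 kcal/mol barrier in electronic energy above the minimum at the reactant end of the path at ωB97M-V/def2-TZVP//B3LYP-D3(BJ)/def2-SVP in the gas phase.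

Where does the step lead? The path ends with a reaction energy of 3.1 kcal/mol in electronic energy between the minima at the two ends of the path at B3LYP-D3(BJ)/def2-SVP in the gas phase. The calculation finds a reaction energy of 2.6 kcal/mol in electronic energy between the minima at the two ends of the path at ωB97M-V/def2-TZVP//B3LYP-D3(BJ)/def2-SVP in the gas phase.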